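Which bonds have to be made and broken? In `C[B@@H-:1](C1OCCO1)[N+:6](C)=[CH2:7]>>C[B:1](C1OCCO1)[N:6](C)[CH3:7]`, H1-C7 has to form and B1-H1 has to break.

As drawn, from left to right, this step is a hydride shift from boron to carbon in the Lewis adduct of a borane and an imine. The step starts from the Lewis adduct of the borane and the imine, and the B-N bond stays; the saddle point and the path are computed here for that adduct alone, in the gas phase.

What stands at B1 in the reactant? Four atoms are bonded to it: H1, N6, the carbon of a methyl group and a carbon of a five-membered ring. That ring carbon lies between the two oxygen atoms of the ring. B1 bears a formal negative charge.

What stands at N6 and C7? N6 bears a formal positive charge and has three neighbours: B1, a methyl carbon and C7, to which it is joined by a double bond. C7 is a methylene end, with two hydrogens and no other group.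

What changes at these two atoms? C7-N6 drops to a single bond. With H1 on it, C7 is the carbon of a methyl group.

What does the product look like? The molecule is neutral, and neither B1 nor N6 bears a formal charge. B1 has three neighbours: the methyl carbon, the ring carbon and N6. N6 carries two methyl groups beside B1.

The structures are the gas-phase ones throughout, and a solvent model is laid on them in single-point calculations; a barrier is counted from the reactant at its lowest located minimum; all barriers rest on electronic energies from B3LYP-D3(BJ)/def2-SVP. The barrier of this step is 32.2 kcal/mol in the gas phase, 32.8 kcal/mol in a conductor-like polarizable continuum model of toluene: a change of +0.6 kcal/mol. Taking the 108 counted steps of the class together, this change of medium moves the barrier by +1.4 kcal/mol in the median; +1.0 kcal/mol to +1.8 kcal/mol covers eight of ten steps; this step, itself counted, lies below that span. Should a further step of the class come up, the barrier in the gas phase plus 1.4 kcal/mol serves as the estimate of the one in the conductor-like model of toluene, the margin being 0.4 kcal/mol, the farthest that the span runs from its median; the margin takes up the spread of the shift: how near a continuum model comes to a real solvent is another matter. This step's barrier by the rule is 32.2 kcal/mol plus 1.4 kcal/mol, which is 33.6 kcal/mol, while the conductor-like model of toluene gives 32.8 kcal/mol, and that leaves 0.8 kcal/mol, outside the margin; with nothing added the gap would be 0.6 kcal/mol: on this step the rule does worse than leaving the barrier as it is.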